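`CC(=O)OC[C:8](=[O:1])[CH:3]=[C:7]=[O:9].[CH:6]#[CH:4]>>CC(=O)OC[c:8]1[o:1][cH:6][cH:4][c:7](=[O:9])[cH:3]1`

`COc1cccc([C:8](=[O:1])[CH:3]=[C:7]=[O:9])c1.[CH:6]#[CH:4]>>COc1cccc(-[c:8]2[o:1][cH:6][cH:4][c:7](=[O:9])[cH:3]2)c1`

Each of the two reactions drawn here, read from left to right, is a [4+2] cycloaddition of an alpha-oxoketene with an alkyne to a 4H-pyran-4-one.

The one change between the two structures is the group on C8. The acetoxymethyl member has an acetoxymethyl group there, a methylene carbon bonded to C8 and carrying the acetate oxygen. The 3-methoxyphenyl member has a benzene ring bonded straight to C8, with a methoxy group meta to that bond. All else in the two drawings is the same.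

Each member starts from an alpha-oxoketene and ethyne. In the alpha-oxoketene, C8 is a ketone carbon, double-bonded to O1 and single-bonded to C3; C3 is double-bonded to C7, and C7 is double-bonded to O9. Ethyne supplies C6 and C4, joined by a triple bond. Two bonds form, O1-C6 and C7-C4, and none breaks. O1-C8 drops to a single bond, C3-C7 drops to a single bond, and C8-C3 rises to a double bond. C6-C4 ends as a double bond. C8, the atom with the group, is in neither new bond; it is bonded to O1, an atom of O1-C6, and two of its own bonds change order.

Each product has a six-membered ring with one oxygen in it. Going round, the ring runs O1, C6, C4, C7, C3, C8, with O9 as the carbonyl oxygen on C7.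

The barriers are given in electronic energy, in the gas phase; for either member a barrier is the height above the separated molecules; which barrier is the lower is said only for gaps over 1.0 kcal/mol; the energies at both levels rest on the geometries optimised at B3LYP-D3(BJ)/def2-SVP.

At M06-2X/def2-TZVP the barrier is 23.5 kcal/mol for the acetoxymethyl member and 24.4 kcal/mol for the 3-methoxyphenyl member: the two lie 0.9 kcal/mol apart, too close to call.

At ωB97M-V/def2-TZVP, the acetoxymethyl member has a barrier of 22.5 kcal/mol and the 3-methoxyphenyl member one of 23.7 kcal/mol, a gap of 1.2 kcal/mol with the acetoxymethyl member as the lower.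

Set against M06-2X/def2-TZVP, ωB97M-V/def2-TZVP moves the acetoxymethyl member's barrier by -1.0 kcal/mol and the 3-methoxyphenyl member's by -0.7 kcal/mol; the gap, the 3-methoxyphenyl member's barrier less the acetoxymethyl member's, goes from +0.9 kcal/mol to +1.2 kcal/mol: a move of 0.3 kcal/mol.

For the 335 pairs counted in this class, which 231 reactions make up, barriers move by 0.9 kcal/mol in the median, gaps by 0.3 kcal/mol, each taken without its sign; in eight of ten pairs the gap moves by 0.5 kcal/mol at most; taken over the 232 pairs whose gap is called at M06-2X/def2-TZVP: the same order at ωB97M-V/def2-TZVP in 213, the other order in none, too close to call in 19; this pair is one of those counted.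

Should a further pair of this class come up, take the gap at M06-2X/def2-TZVP as the estimate of the gap at ωB97M-V/def2-TZVP, usually to within 0.5 kcal/mol; a barrier by itself moves by 0.9 kcal/mol in the median, at least twice as far as a gap (0.3 kcal/mol); what is counted is what the change of level does to a pair's gap, not the error of either level.

This pair's gap moves by 0.3 kcal/mol, within the allowance of 0.5 kcal/mol; and an order that cannot be called at M06-2X/def2-TZVP is called at ωB97M-V/def2-TZVP: the lower barrier is the acetoxymethyl member's.

How often such an estimate holds was counted on some computed cases of the class; for further cases it may hold less often.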